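The groups to read off `C[C:5](/[CH:6]=[C:1](/C1CCC1)[CH:8]=[CH2:2])=[C:3]=O>>C[C:5]1=[CH:6][C:1](C2CCC2)=[CH:8][CH2:2][C:3]1=O` are a methyl group on C5 and a cyclobutyl ring on C1. As drawn, from left to right, this step is a six-electron ring closure of a dienylketene to a cyclohexa-2,4-dienone. C5 is bonded directly to the ketene carbon C3, which carries the oxygen. C1 lies mid-chain, bonded to C6 and C8, and each of those two carbons bears one hydrogen. C2, at the other end of the open chain from C3, is a methylene end with two hydrogens and no substituent. The new bond is C3-C2, joining the ketene carbon to the methylene end, and it closes a six-membered carbon ring. C3-C5 drops to a single bond, C6-C1 drops to a single bond and C8-C2 drops to a single bond. C5-C6 rises to a double bond and C1-C8 rises to a double bond. In the product C3 is a ring ketone carbon between C2 and C5, C2 is a ring methylene, and the methyl group on C5 and the cyclobutyl ring on C1 each stand on a carbon of a ring double bond. Both barriers are electronic energies in the gas phase, counted from the reactant at its lowest located minimum, on geometries from B3LYP-D3(BJ)/def2-SVP. This step's barrier is 13.7 kcal/mol at M06-2X/def2-TZVP and 12.9 kcal/mol at ωB97M-V/def2-TZVP: it moves by -0.8 kcal/mol. In its class, 115 steps computed alike, the same change comes to -0.7 kcal/mol in the median and to between -1.1 kcal/mol and -0.4 kcal/mol in eight of ten: this step lies inside that span. Take the barrier at M06-2X/def2-TZVP of a next step computed alike and add the median of its class; the barrier at ωB97M-V/def2-TZVP should lie within 0.4 kcal/mol of that: in the class itself that held for eight of ten or more of the steps. Taken as it is, this step's barrier at M06-2X/def2-TZVP misses the one at ωB97M-V/def2-TZVP by 0.8 kcal/mol; with the median added it reads 13.0 kcal/mol and misses by 0.1 kcal/mol: within the allowance. The 115 steps counted include this step.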